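Read as drawn, `C/[C:1](=[N:5]\C(F)F)[O:6][c:7]1ccccc1>>C[C:1]([N:5](C(F)F)[c:7]1ccccc1)=[O:6]` has a methyl group on C1 and a difluoromethyl group on N5, whose carbon bears two fluorine atoms and one hydrogen. In the reactant, C1 stands between two heteroatoms: a double bond joins it to N5 and a single bond joins it to O6. O6 carries a phenyl ring with no substituent, attached through the ring carbon C7, and C7 has two carbon neighbours in that six-membered ring. Along the chain C7, O6, C1, N5, the two end atoms are separated by two atoms and share no bond in the reactant. The reaction joins these end atoms: the phenyl ring passes from oxygen to nitrogen through its carbon C7. C7-N5 forms and C7-O6 breaks. O6-C1 rises to a double bond, and C1-N5 drops to a single bond. The product is an amide: N5 now bears three carbon groups, the new one being the phenyl ring, and O6 is a carbonyl oxygen whose one neighbour is C1.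

A card (a summary in numbers, counted over reactions of one class) of this reaction's class rests on 54 reactions that we have computed ourselves; each is, as drawn, a Chapman rearrangement; without exception they start from an imidate with an aromatic ring on its oxygen and a carbon group on its nitrogen. All energies here are electronic, at ωB97M-V/def2-TZVP//B3LYP-D3(BJ)/def2-SVP in the gas phase, and a barrier is measured from the minimum at the reactant end of the path. On the card the middle eight tenths of the barriers run from 39.5 kcal/mol to 46.8 kcal/mol, around a median of 44.4 kcal/mol. For a member left out, the estimate by the others' median lies 2.8 kcal/mol from its calculated barrier on the mean; it comes within two kcal/mol for 39% of the members. The other members' median gives this reaction 44.3 kcal/mol. This reaction's barrier from the calculation itself is 44.9 kcal/mol. Among the card's barriers this one lies inside the span that holds eight of ten. Estimate and calculation lie 0.6 kcal/mol apart, the estimate too low; on the mean the card errs by 2.8 kcal/mol, so this miss is the smaller. At the saddle point, for C7-N5 eight of ten of the card's reactions have 1.80 Å to 1.93 Å, the card estimates 1.89 Å, and the calculation gives 1.90 Å; for C7-O6 eight of ten of the card's reactions have 1.68 Å to 1.82 Å, the card estimates 1.77 Å, and the calculation gives 1.81 Å.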